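The drawing is `C1C[C:8](=[O+:3][O-:5])C1.N#CCC(CC#N)[SH:6]>>N#CCC(CC#N)[S:6][C:8]1([O:3][OH:5])CCC1`. C8 is a member of a four-membered carbon ring, with a methylene group on either side of it in that ring. C8 carries O3 by a double bond, and O3 carries O5; the formal charges are plus on O3 and minus on O5. In the other molecule, S6 carries H6 and sits on a carbon with two arms, each a methylene group that ends in a cyano group.

As drawn, from left to right, this step is an addition of the S-H bond of a single thiol molecule across a carbonyl oxide, computed in the gas phase.

Partner A is `[O-:5][O+:3]=[C:8]1CCC1`, which bears O3, O5 and C8, and partner B is `N#CCC([SH:6])CC#N`, which bears S6 and H6. Two bonds form, C8-S6 and O5-H6; S6-H6 breaks; and C8-O3 drops to a single bond.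

What are the distances among the reacting atoms at the saddle point? The optimised structure has 2.99 Å for C8-S6 and 1.32 Å for O5-H6 and 1.56 Å for S6-H6 at the transition state.

How far has each bond come on its way? In answering this, the charges are IAO charges and the bond orders are of Wiberg's kind, in the IAO basis, at B3LYP-D3(BJ)/def2-SVP. The calculation finds that C8-S6 has covered 14% of the way to its product bond order at the transition state, that O5-H6 has covered 35% of the way to its product bond order, and that S6-H6 has covered 33% of the way to its product bond order. At the transition state, O5-H6 and S6-H6 are about equally far along.

Where between reactant and product does this point lie? On average the three forming and breaking bonds stand at 28% of their change in bond order at the transition state, and the saddle point is early.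

Which atoms are moving at that point? The saddle point has a single imaginary frequency of 538i cm-1. O5-H6 makes up 58% of the stretching of the three forming and breaking bonds in the imaginary mode, and S6-H6 makes up 41% of the stretching of the three forming and breaking bonds in the imaginary mode.

Which partner gives electrons? Partner A has given up 0.16 e of charge at the transition state, and partner B has taken up 0.16 e of charge at the transition state. For the frontier orbitals, the gap from the HOMO of partner A to the LUMO of partner B at B3LYP-D3(BJ)/def2-SVP, 5.5 eV, and the gap from the HOMO of partner B to the LUMO of partner A at B3LYP-D3(BJ)/def2-SVP, 5.4 eV, are about the same.

What does it cost to bend each partner into shape? From here on, energies are given in enthalpy at ωB97M-V/def2-TZVP//B3LYP-D3(BJ)/def2-SVP in the gas phase and a barrier is counted from the separated molecules, unless something else is named. For the two partners, the electronic distortion energy of partner A at B3LYP-D3(BJ)/def2-SVP in the gas phase, 3.7 kcal/mol, is smaller than that of partner B, 12.6 kcal/mol. Once in that shape, they show an electronic interaction energy of -32.3 kcal/mol between the two distorted partners at the transition state at B3LYP-D3(BJ)/def2-SVP in the gas phase.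

How high is the step? The climb to the saddle point comes out as a barrier that comes to -11.4 kcal/mol in enthalpy above the separated molecules at ωB97M-V/def2-TZVP//B3LYP-D3(BJ)/def2-SVP in the gas phase. Beside it stands a barrier that comes to 2.1 kcal/mol in enthalpy above the complex of the two partners at ωB97M-V/def2-TZVP//B3LYP-D3(BJ)/def2-SVP in the gas phase.

Counted from the separated molecules this barrier is negative: the two first bind to a complex 13.5 kcal/mol below them, and the saddle point still lies below where they started.

Where does the step end? The computed path closes with a -47.0 kcal/mol reaction energy in enthalpy between the separate, relaxed molecules of the two sides at ωB97M-V/def2-TZVP//B3LYP-D3(BJ)/def2-SVP in the gas phase.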